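Begin at the reactant end of the path, where every bond is still as drawn on the left of this scheme: `CC(C)(C)/[CH:2]=[CH:1]/[CH2:4][SiH:5](C)C>>CC(C)(C)[C@H:2]([SiH:5](C)C)[CH:1]=[CH2:4]`. On that left side, C2 carries the tert-butyl group and is double-bonded to C1. C1 is joined to the methylene carbon C4, and C4 holds the silicon, Si5, which carries two methyl groups and one hydrogen of its own. On the right side, the same silicon is bonded to C2, so C2 now has four different groups on it: a hydrogen, the tert-butyl group, the silyl group and a vinyl group made of C1 and C4. As drawn, from left to right, this step is a 1,3-silyl shift of an allylsilane.

Si5-C2 forms and Si5-C4 breaks. In the carbon chain, C4-C1 rises to a double bond and C1-C2 drops to a single bond. C1 stays in the middle of the chain and bonds to silicon on neither side of the scheme. The silicon therefore has to travel from one end of a three-carbon unit to the other, carrying its two methyl groups and its hydrogen along. The drawing alone leaves open what that trip costs and how far the bonds have come at the top of the climb.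

The numbers need a ground rule: barriers are counted from the minimum at the reactant end of the path; unless something else is named they are given in electronic energy, in the gas phase, at B3LYP-D3(BJ)/def2-SVP. For the bonds, bond orders are Wiberg bond orders in the IAO basis and charges are IAO charges.

Keep an eye on Si5 and its two carbons, C2 and C4: at 1% of the stretch of the path in which the bonds change the electronic energy at B3LYP-D3(BJ)/def2-SVP in the gas phase is 26.8 kcal/mol above the minimum at the reactant end of the path, with Si5-C2 at 2.83 Å (bond order 0.03), Si5-C4 at 1.93 Å (0.78). The atom to watch from here on is Si5.

Where does the transition state lie? The transition state comes at 50% of the stretch of the path in which the bonds change. The path has a single stage. How high does the path stand there? The calculation finds a 52.1 kcal/mol barrier in electronic energy above the minimum at the reactant end of the path at B3LYP-D3(BJ)/def2-SVP in the gas phase. Beside it stands a 49.9 kcal/mol barrier in electronic energy above the minimum at the reactant end of the path at ωB97M-V/def2-TZVP//B3LYP-D3(BJ)/def2-SVP in the gas phase. How far have the bond changes come at that point? Judged by how far the bond changes have come at the transition state, 51% on average (under 40% early, over 60% late), the transition state is central; the per cent of the stretch says where it lies on the way, which is another measure.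

Back to Si5-C2 and Si5-C4: at 73% of the stretch of the path in which the bonds change the electronic energy at B3LYP-D3(BJ)/def2-SVP in the gas phase is 43.1 kcal/mol above the minimum at the reactant end of the path, with Si5-C2 at 2.15 Å (bond order 0.58), Si5-C4 at 2.59 Å (0.09). The point at 73% of that stretch is not the path's end: its energy stands 38.9 kcal/mol above the minimum at the product end of the path. The step as a whole carries a reaction energy of 4.2 kcal/mol in electronic energy between the minima at the two ends of the path at B3LYP-D3(BJ)/def2-SVP in the gas phase.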